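In which ring of atoms do the bonds change in `C=[CH:2][O:9]/[C:5](N)=[C:1](\C)O>>C=[CH:2][C@:1](C)(O)[C:5](N)=[O:9]`, and what does each reacting atom carry? A carbon-carbon bond forms, a carbon-oxygen bond breaks, a carbon-oxygen single bond becomes a double bond and a carbon-carbon double bond becomes a single bond: this pattern the step shares with the other members of its class, steps that start from one molecule, all from a public data set, all recomputed at one level. The class takes in which changing bonds share an atom and leaves out all else in a structure; in size the members go up to 10 non-hydrogen atoms. At the saddle point the reacting atoms C1, C2, O9 and C5 form a ring of four atoms. The reactant is an open chain with two carbon-carbon double bonds. One of them joins a methylene end to C2, which also bears one hydrogen and is bonded to O9. The oxygen O9 links this vinyl group to C5. C5 bears an amino group and is doubly bonded to C1, and C1 bears a methyl group and a hydroxyl group. In the step, C1-C2 forms and C2-O9 breaks. C5-O9 rises to a double bond, and C5-C1 drops to a single bond. The product is an amide at C5, with O9 as its carbonyl oxygen. C1 now bears the vinyl group along with its methyl group, its hydroxyl group and the amide carbon C5: four different groups, drawn in one configuration. B3LYP-D3(BJ)/def2-SVP, gas phase, for energies, geometries and harmonic frequencies alike; in this class one molecule passes through the saddle point, and both barriers count from the minimum at the reactant end of the path. The energy that vibrations keep at absolute zero, the zero-point energy, differs between starting point and saddle point: that difference is added to the electronic barrier. This step's barrier: 50.7 kcal/mol in electronic energy, 49.0 kcal/mol with zero-point energy; the correction is -1.7 kcal/mol. Counted over 79 of the class's steps, the correction has a median of -2.3 kcal/mol; the middle four fifths reach from -3.1 kcal/mol to -1.4 kcal/mol; the step told here lies inside that range. For a further step of the class: its electronic barrier less 2.3 kcal/mol, margin 0.9 kcal/mol: enough in at least four of five counted steps. Checked on this step itself: 48.4 kcal/mol from the rule, 49.0 kcal/mol from the calculation, a distance of 0.6 kcal/mol, inside the margin.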